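`CC(C)[C@@H:5](C1CCC1)[C:3](=O)[N:1]=[N+:7]=[N-:9]>>CC(C)[C@@H:5](C1CCC1)[N:1]=[C:3]=O.[N:7]#[N:9]`

`COC[C@@H:5](C(C)C)[C:3](=O)[N:1]=[N+:7]=[N-:9]>>COC[C@@H:5](C(C)C)[N:1]=[C:3]=O.[N:7]#[N:9]`

As drawn, from left to right, either reaction is a Curtius rearrangement.

The cyclobutyl member and the methoxymethyl member share one reacting core: an acyl azide in which the carbonyl carbon C3 carries the azide chain N1, N7, N9 and is bonded to the stereocentre C5. In each reactant, C5 also bears a hydrogen and an isopropyl group. The same bonds change in both reactions. C5-N1 forms. C5-C3 breaks, and N1-N7 breaks. C3-N1 rises to a double bond and N7-N9 to a triple bond, while C3 keeps its oxygen. The one group changed from member to member stands on C5, an atom that gains one bond and loses one. In the cyclobutyl member, that group is a saturated ring of four carbon atoms, attached through one ring carbon. In the methoxymethyl member, it is a methylene carbon joined to C5 and to an oxygen that carries a methyl group. The rest of each molecule is identical. Each reaction gives two products: an isocyanate, which retains the isopropyl group and the varied group on C5, and dinitrogen, made up of N7 and N9.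

Both members' barriers are counted from the reactant at its lowest located minimum; each structure is optimised at B3LYP-D3(BJ)/def2-SVP, and the harmonic frequencies are computed on it at the same level; at 1.0 kcal/mol or less a gap counts as too close to call; all barriers here come from one level, B3LYP-D3(BJ)/def2-SVP, in the gas phase; the free energies are for 298.15 K, each molecule taken as an ideal gas at 1 atm. In electronic energy the calculation gives 33.7 kcal/mol for the cyclobutyl member and 35.1 kcal/mol for the methoxymethyl member; the gap is 1.4 kcal/mol, and the lower barrier is the cyclobutyl member's. In free energy, the cyclobutyl member has a barrier of 30.3 kcal/mol and the methoxymethyl member one of 31.5 kcal/mol: the cyclobutyl member has the lower barrier, by 1.2 kcal/mol. From electronic energy to free energy the cyclobutyl member's barrier moves by -3.4 kcal/mol and the methoxymethyl member's by -3.6 kcal/mol; taken as the methoxymethyl member's barrier less the cyclobutyl member's, the gap is +1.4 kcal/mol in electronic energy and +1.2 kcal/mol in free energy, a move of 0.2 kcal/mol. Across 297 counted pairs of 203 reactions in this class, a gap moves by 0.4 kcal/mol in the median where a barrier moves by 3.7 kcal/mol (sizes alone), and by 0.6 kcal/mol or less in eight pairs of ten; where the gap is called in electronic energy, in 146 pairs, the order holds in free energy in 126, turns in none and is too close to call in 20; this pair is among those counted. Turning to a further pair of the class, the gap in free energy is estimated as the gap in electronic energy, plus or minus 0.6 kcal/mol in eight cases of ten; a barrier by itself moves by 3.7 kcal/mol in the median, at least twice as far as a gap (0.4 kcal/mol); these numbers leave aside how near the harmonic treatment comes to the truth. Worked on this pair: a move of 0.2 kcal/mol, within the allowance of 0.6 kcal/mol; the order of the two holds, with the cyclobutyl member the lower in electronic energy as in free energy.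

How often such an estimate holds was counted on some computed cases of the class; for further cases it may hold less often.

Outside that comparison, on the same geometries, the more reliable ωB97M-V/def2-TZVP gives electronic barriers of 25.6 kcal/mol for the cyclobutyl member and 27.8 kcal/mol for the methoxymethyl member.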